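Notes to self on the azide ring closure. The step `C[N:8]=[N+:9]=[N-:2].CC[C:7](C(=O)OC)=[CH2:5]>>CC[C@:7]1(C(=O)OC)[N:8](C)[N:9]=[N:2][CH2:5]1` has two bonds to make, N8-C7 and N2-C5, and none to break outright. What gives way is bond order: C7-C5 drops to a single bond, and so does N8-N9. N9-N2 is drawn double on both sides of the arrow, so I leave it at that.

Start with the partners, the azide `C[N:8]=[N+:9]=[N-:2]` and the alkene `CC[C:7](C(=O)OC)=[CH2:5]`. Read the azide along its chain: N8 carries the methyl group, N9 stands in the middle with a formal plus charge, and N2 is the terminal nitrogen with a formal minus charge. In the alkene, C5 is the methylene end and C7 is the inner carbon, which carries the ethyl group and the ester group.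

Now pair the ends. The azide offers N8 and N2, the alkene offers C7 and C5. As drawn, the nitrogen with the methyl group goes to the carbon with the two substituents, and the terminal nitrogen goes to the methylene end.

That gives the product `CC[C@:7]1(C(=O)OC)[N:8](C)[N:9]=[N:2][CH2:5]1`, a ring of five atoms: C7, N8, N9, N2 and C5 in that order, with C5 closing back onto C7. The formal charges are gone, and every ring atom is neutral as drawn. N8 now has three single bonds, to its methyl carbon, N9 and C7. C5 keeps its two hydrogens and is bonded to N2 and C7. C7 holds four different groups, the ethyl group, the ester group, N8 and C5, so it is a stereocentre, and the drawing gives one configuration.

At the saddle point the reacting atoms form a ring of five atoms, and the ester carbonyl group is s-trans to the reacting C7-C5 double bond.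

No structure was relaxed in a solvent: each number there rests on single points at the gas-phase geometries and is set against the gas phase; energies are electronic, at B3LYP-D3(BJ)/def2-SVP, the barrier counted from the complex of the two partners; 0.5 kcal/mol or less counts as about the same.

The calculation finds a barrier of 17.1 kcal/mol in the gas phase.

The ester group and the ethyl group stay intact through the step.

Acetonitrile raises the barrier by 0.6 kcal/mol in the conductor-like model and lowers it by 0.1 kcal/mol in SMD: the second counts as about the same as in the gas phase.

Toluene raises the barrier by 0.4 kcal/mol in the conductor-like model and lowers it by 0.5 kcal/mol in SMD: both count as about the same as in the gas phase.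

Between the two solvents in the conductor-like model the barrier differs by 0.2 kcal/mol, which counts as about the same.

The methyl group on N8 stays intact as well.

Charges are IAO charges.

The labelled atoms are N8, N9 and N2 of the azide chain and C7 and C5 of the alkene: at them N8-C7 and N2-C5 form, C7-C5 and N8-N9 drop to a single bond, and N9-N2 is the bond drawn double on both sides.

The labelled atoms bear 0.28 e less charge, whatever its sign, at the transition state than at the reactant end of the path.

In every 100 steps computed alike whose labelled atoms bear over 0.10 e less charge, signs aside, at the transition state, acetonitrile in the conductor-like model lowers the barrier in 31, raises it in 33 and leaves it about the same in 36: this step belongs to the 33 with the higher barrier; in SMD acetonitrile leaves this step's barrier about the same.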